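`CC1(C)C[C@H:6]2[C:4](=O)[O:5][C@@H:1]1[CH:8]=[CH:7]2>>O=[C:4]=[O:5].CC1(C)C[CH:6]=[CH:7][CH:8]=[CH:1]1`

`CO[C@@]1(C)C[C@@H:6]2[C:4](=O)[O:5][C@H:1]1[CH:8]=[CH:7]2>>O=[C:4]=[O:5].CO[C@@]1(C)C[CH:6]=[CH:7][CH:8]=[CH:1]1`

The two reactions shown share their class: either one, taken from left to right as drawn, is a retro-Diels-Alder loss of carbon dioxide from the bicyclic adduct of a 2-pyrone and an alkene.

In both reactions one molecule on the left-hand side gives two on the right, and the labelled atoms play identical parts. The left-hand side is a bicyclic lactone whose bridgeheads, C1 and C6, are joined by three bridges: the lactone unit of C4 and O5, the alkene unit of C7 and C8, and a saturated bridge of a methylene group and a quaternary carbon. The right-hand side is carbon dioxide, which holds C4 and O5, and a cyclohexadiene, which holds C1, C6, C7 and C8. Two bonds break, C6-C4 and C1-O5. C6-C7 rises to a double bond, C8-C1 rises to a double bond, and O5-C4 rises to a double bond, whereas C7-C8 drops to a single bond. The one changed group stands on the quaternary carbon, which bears two methyl groups in the methyl member and, in the methoxy member, one methyl group and one methoxy group. That carbon is bonded directly to C1, and the methylene group lies between it and C6. On each side, then, the changed group sits next to C1, on a carbon whose own bonds stay as drawn.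

Structures are not part of the comparison: reactants and products are the gas-phase ones in both media; the four reaction energies are electronic energies, computed at B3LYP-D3(BJ)/def2-SVP; which member has the lower, that is the more negative, reaction energy is said only for differences above 1.0 kcal/mol; both reaction energies are defined alike: the difference between the separate, relaxed molecules of the two sides, with the left-hand side subtracted.

In the gas phase the reaction energy of the methyl member is -3.0 kcal/mol and that of the methoxy member -4.4 kcal/mol; the difference comes to 1.4 kcal/mol, and the lower value belongs to the methoxy member.

Taken in a conductor-like polarizable continuum model of acetonitrile, the reaction energy is 0.6 kcal/mol in the methyl member's case and -1.2 kcal/mol in the methoxy member's, so that the methoxy member lies 1.8 kcal/mol lower.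

On paper, the methoxy member's reaction forwards and the methyl member's backwards add up to an exchange, whose energy is the methoxy member's reaction energy less the methyl member's.

Between the gas phase and the conductor-like model of acetonitrile the shifts in reaction energy are +3.6 kcal/mol for the methyl member, +3.2 kcal/mol for the methoxy member: the difference goes from -1.4 kcal/mol to -1.8 kcal/mol, a change of 0.4 kcal/mol.

From 109 reactions of this class 107 pairs were formed and counted: by size, reaction energies shift by 3.6 kcal/mol in the median and differences change by 0.5 kcal/mol; eight in ten differences change by no more than 0.9 kcal/mol; ranking is possible in the gas phase for 50 pairs: in the conductor-like model of acetonitrile the ranking comes out the same in 41, opposite in none, too close to call in 9; this pair was itself counted for the class.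

If a further pair from the class is to be judged, carry the difference in the gas phase over unchanged; eight times out of ten the difference in the conductor-like model of acetonitrile lies within 0.9 kcal/mol of that; the ranking is kept in 41 of 50 ranked pairs; one reaction energy alone shifts by 3.6 kcal/mol in the median, at least double the 0.5 kcal/mol of a difference; what is measured is the change of medium, not the error of the continuum model.

Held against that rule, this pair's difference changes by 0.4 kcal/mol, within the rule's 0.9 kcal/mol; and the methoxy member keeps the lower reaction energy from the gas phase to the conductor-like model of acetonitrile.

How often such an estimate holds was counted on some computed cases of the class; for further cases it may hold less often.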